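Groups at the reacting atoms, read straight off the drawing `CC(=O)[N-:1][N+:6](C)=[CH2:3].CO[CH:9]=[CH2:5]>>CO[C@@H:9]1[CH2:3][N:6](C)[N:1](C(C)=O)[CH2:5]1`: an acetyl group sits on N1, which carries the formal negative charge; a methyl group sits on N6, which carries the formal positive charge; a methoxy group sits on C9. The step drawn here, read from left to right, is a 1,3-dipolar cycloaddition of an azomethine imine to an alkene. The azomethine imine on the left is a three-atom chain, N1, N6 and C3, with C3 a methylene end doubly bonded to N6. Its partner, the alkene, has C9 with one hydrogen and the methoxy group, and C5 as a methylene end. On the right stands one neutral molecule, `CO[C@@H:9]1[CH2:3][N:6](C)[N:1](C(C)=O)[CH2:5]1`. It is a saturated five-membered ring with two neighbouring nitrogens. Two bonds form: C3-C9 joins the methylene end of the dipole to the methoxy-bearing carbon, and N1-C5 joins the acetyl-bearing nitrogen to the methylene end of the alkene. C3-N6 drops to a single bond. C9-C5 drops to a single bond. Both formal charges are gone on the product side. C9 now sits between the ring methylenes C3 and C5, and it is a stereocentre, drawn as one configuration. N1 ends up bonded to the acetyl carbon, N6 and C5. By reaction energy is meant the difference between the separate, relaxed molecules of the two sides; the comparison is of electronic energies in the gas phase; the geometries come from B3LYP-D3(BJ)/def2-SVP and stay the same at both levels. For this step the calculation gives a reaction energy of -42.1 kcal/mol at B3LYP-D3(BJ)/def2-SVP and of -44.6 kcal/mol at ωB97M-V/def2-TZVP; the shift is -2.5 kcal/mol. For this class (238 counted steps), the same change of level shifts the reaction energy by -1.9 kcal/mol in the median, by -2.9 kcal/mol to -0.7 kcal/mol in eight of ten; among those counted, this step lies inside that span. With a further step of this class in hand, the estimate of the reaction energy at ωB97M-V/def2-TZVP is the value at B3LYP-D3(BJ)/def2-SVP less 1.9 kcal/mol, with a margin of 1.2 kcal/mol, as far as that span reaches from the median; such a margin covers the move from one level to the other and says nothing of the error left at the second. Worked on this step, -42.1 kcal/mol less 1.9 kcal/mol makes -44.0 kcal/mol; at ωB97M-V/def2-TZVP the calculation gives -44.6 kcal/mol, a gap of 0.6 kcal/mol, inside the margin.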